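`C[Si](C)(C)c1cc[c:6](-[c:1]2[n:8][o:3][c:5](=O)[o:2]2)cc1`

The bonds to track are C6-N8, C6-C1, N8-O3 and C5-O2, in this step: `C[Si](C)(C)c1cc[c:6](-[c:1]2[n:8][o:3][c:5](=O)[o:2]2)cc1>>C[Si](C)(C)c1cc[c:6]([N:8]=[C:1]=[O:2])cc1.O=[C:5]=[O:3]`. The step drawn here, read from left to right, is a loss of carbon dioxide from a dioxazolone to an isocyanate (the Lossen type).

On the left stands one molecule, a five-membered ring of two oxygens, one nitrogen and two carbons, with a substituted phenyl group on one ring carbon. Going round the ring, C1 is double-bonded to N8, N8 is bonded to O3, O3 to C5, C5 to O2, and O2 closes back onto C1. C5 also carries a carbonyl oxygen outside the ring. C1 holds the phenyl ring through C6, and para to C6 that ring bears a trimethylsilyl group. On the right stand two molecules. One is the aryl isocyanate, with the chain C6, N8, C1, O2 and double bonds from N8 to C1 and from C1 to O2. The other is carbon dioxide, made up of C5, O3 and the carbonyl oxygen. One bond is new: C6-N8 forms. Three are gone: C6-C1 breaks, N8-O3 breaks and C5-O2 breaks. C6 passes from C1 to N8, the ring neighbour of C1. C1-O2, a single bond in the ring, rises to a double bond. O3-C5, also single in the ring, rises to a double bond too.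

Both levels are run on one set of geometries, from B3LYP-D3(BJ)/def2-SVP; reaction energies are differences between the separate, relaxed molecules of the two sides; the comparison is of electronic energies in the gas phase. At B3LYP-D3(BJ)/def2-SVP this step's reaction energy is -40.9 kcal/mol; at B3LYP-D3(BJ)/def2-TZVP it is -44.7 kcal/mol, a shift of -3.8 kcal/mol. In this class, with 256 steps counted, the same change of level shifts the reaction energy by -3.9 kcal/mol in the median, by -4.5 kcal/mol to -3.5 kcal/mol in eight of ten; this step is among those counted and lies inside that span. With a further step of this class in hand, the reaction energy at B3LYP-D3(BJ)/def2-TZVP is estimated as the one at B3LYP-D3(BJ)/def2-SVP less 3.9 kcal/mol; 0.6 kcal/mol is the margin, that span's farthest reach from its median; that margin is on the change of level alone. This step by the rule: -40.9 kcal/mol less 3.9 kcal/mol comes to -44.8 kcal/mol; the value computed at B3LYP-D3(BJ)/def2-TZVP is -44.7 kcal/mol, a gap of 0.1 kcal/mol, inside the margin.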